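I look at the drawing. The methylthio member reacts as `CS/[CH:3]=[CH:9]/[CH:8]=[CH2:7].c1coc([CH:1]=[O:4])n1>>CS[C@@H:3]1[CH:9]=[CH:8][CH2:7][C@H:1](c2ncco2)[O:4]1`. The diene of the other member is `C/[CH:3]=[CH:9]/[CH:8]=[CH2:7]`, and the aldehyde partner `c1coc([CH:1]=[O:4])n1` stays the same. C3 is the diene end that carries the varied group: methylthio in one member, methyl in the other. Nothing else differs. C7 is the bare methylene end. C1 is the aldehyde carbon, with the oxazole ring on it, and O4 is its oxygen.

I commit to the bonds. C3-O4 forms. C7-C1 forms. A six-membered ring closes. C8-C9 rises to a double bond. C7-C8 drops to a single bond. C9-C3 drops to a single bond. C1-O4 drops to a single bond. The varied group sits directly on an atom of a new bond, and I keep hold of that.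

What would a forecaster say from these structures alone? The forecaster reasoned that the aldehyde partner would be electron-poor. It reasoned that the highest occupied orbital of the diene would govern the reaction. The forecaster judged methyl to be a weak donor. It judged methylthio to be a much stronger donor through the sulfur lone pair. The forecaster thought that sulfur on C3 would directly assist formation of the carbon-oxygen bond. The forecaster expected the methylthio member to have the clearly lower barrier. It guessed a definite size for the gap too.

Here the level is ωB97M-V/def2-TZVP//B3LYP-D3(BJ)/def2-SVP in the gas phase, energies are told in electronic energy and a barrier is measured from the separated molecules, save where something else is named. The blind forecast that the methylthio member would have the lower barrier holds: the barrier in electronic energy above the separated molecules at ωB97M-V/def2-TZVP//B3LYP-D3(BJ)/def2-SVP in the gas phase for the methyl member, 19.2 kcal/mol, is higher than that for the methylthio member, 17.5 kcal/mol. On the size of the gap, the blind forecast of 3.0 kcal/mol for the gap by which the methylthio member would lie below the other, both barriers taken in electronic energy above the separated molecules at ωB97M-V/def2-TZVP//B3LYP-D3(BJ)/def2-SVP in the gas phase, came out 1.3 kcal/mol too large, which counts as a hit.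

For the swap from methylthio to methyl, the barrier in electronic energy above the separated molecules at ωB97M-V/def2-TZVP//B3LYP-D3(BJ)/def2-SVP in the gas phase of the methyl member lies 1.7 kcal/mol above that of the methylthio member. Beside that stands a second comparison: the barrier in electronic energy above the separated molecules at B3LYP-D3(BJ)/def2-SVP in the gas phase for the methyl member, 15.2 kcal/mol, is higher than that for the methylthio member, 12.8 kcal/mol.

Now I open each transition state. C3 carries the varied group. The bond I take now is C3-O4. In the calculation, C3-O4 at the transition state of the methylthio member, 2.12 Å, is longer than that bond at the transition state of the methyl member, 2.01 Å. These lengths do not bear out the forecaster's guess that sulfur would directly assist formation of this bond. At the other end of the diene sits C7, and I turn to C7-C1. In the optimised structures, C7-C1 at the transition state of the methylthio member, 1.97 Å, is shorter than that bond at the transition state of the methyl member, 2.05 Å.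

Lengths done, I turn to bonding. The bond orders are of Wiberg's kind, in the IAO basis, at B3LYP-D3(BJ)/def2-SVP. As for progress, the mean share of their change in bond order that the two forming bonds have made at the transition state of the methylthio member, 41%, and that at the transition state of the methyl member, 42%, are about the same. Within the methylthio member I check the two forming bonds against each other: at the transition state of the methylthio member, C3-O4 is less advanced than C7-C1. How evenly do the bonds change? The synchronicity at the transition state of the methyl member, 0.89, is larger than that at the transition state of the methylthio member, 0.74. Where on the path do the saddle points stand? The transition state is central in both members.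

Where does each step end? The methylthio member comes to a reaction energy of -28.5 kcal/mol in electronic energy between the separate, relaxed molecules of the two sides at ωB97M-V/def2-TZVP//B3LYP-D3(BJ)/def2-SVP in the gas phase for the methylthio member. The methyl member comes to a reaction energy of -29.5 kcal/mol in electronic energy between the separate, relaxed molecules of the two sides at ωB97M-V/def2-TZVP//B3LYP-D3(BJ)/def2-SVP in the gas phase for the methyl member.

Does the C7-C1 distance at the transition state go along with the barrier here?

In this pair the lower barrier in electronic energy above the separated molecules at ωB97M-V/def2-TZVP//B3LYP-D3(BJ)/def2-SVP in the gas phase goes with the shorter C7-C1 distance at the transition state.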